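How close does a forecast made from the structures alone come to this step, in its bond lengths and in its barrier?

Let us go through it slowly. The forecaster could see the two sides of the reaction, the bonds that change, the level and the medium, and it could see none of the calculation's numbers. What it had in front of it was this: `[CH3:5][OH:4].Fc1cccc(C[CH:9]=[O:6])c1>>[CH2:5]=[O:4].Fc1cccc(C[CH2:9][OH:6])c1`. As drawn, from left to right, this step is an uncatalysed transfer of two hydrogens from an alcohol to a carbonyl group. Partner A is `[CH3:5][OH:4]`, which bears O4, C5, H5 and H4, and partner B is `[O:6]=[CH:9]Cc1cccc(F)c1`, which bears O6 and C9.

Read the drawing atom by atom. On the left, H5 sits on C5 and H4 sits on O4. On the right, the former H5 is bonded to C9 and the former H4 to O6. H5-C9 and H4-O6 form, while H5-C5 and O4-H4 break. C5-O4 gains double-bond character and C9-O6 drops to a single bond. The fluorinated ring stays as drawn, joined to C9 through a methylene group.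

Now the reasoning from those structures. The forecaster reasoned that no metal or acid would be there to polarize the carbonyl. The forecaster judged the carbon-hydrogen bond on C5 to be strong and nonpolar. The forecaster pictured H5 travelling between two carbons that could not approach closely because of the flanking oxygens. The proton shift was expected to compensate only in part. The forecaster thought the fluorinated ring too remote to change the demand at C9 in a decisive way. The forecaster guessed a figure for the barrier from these costs.

The geometry came next. The forecaster reasoned that the proton transfer would keep the structure near the centre of the path. The forecaster pictured H5 roughly midway between C5 and C9. The forecaster expected O4-H4 to be stretched with H4 well on its way to O6. The forecaster concluded that the transition state would be central.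

Now the calculation. A saddle point links the two ends of the path, with a single imaginary frequency of 1492i cm-1. Follow H5 through it. The bond it leaves shows an H5-C5 distance of 1.11 Å at the reactant end of the path, against an H5-C5 distance of 1.35 Å at the transition state. The bond it makes ends with an H5-C9 distance of 1.11 Å at the product end of the path, and the optimised structure has an H5-C9 distance of 1.34 Å at the transition state. The forecast of 1.40 Å for H5-C9 came out 0.06 Å too long, which counts as a hit.

Then follow H4. The bond it makes shows an H4-O6 distance of 0.97 Å at the product end of the path, against an H4-O6 distance of 1.17 Å at the transition state. The bond it leaves shows an O4-H4 distance of 0.98 Å at the reactant end of the path, against an O4-H4 distance of 1.21 Å at the transition state. The forecast of 1.20 Å for O4-H4 came out 0.01 Å too short, which counts as a hit.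

Lengths are one measure, and bond orders are another. By bond order is meant the Wiberg bond order in the IAO basis, by charge the IAO charge, at B3LYP-D3(BJ)/def2-SVP. How far have the bonds come at the saddle point? The bond order of H5-C9 at the transition state, 0.46, and that of H4-O6, 0.45, are about the same. The two bonds that break show a bond order of 0.47 for H5-C5 at the transition state and a bond order of 0.42 for O4-H4. The two carbon-oxygen bonds show a bond order of 1.35 for C5-O4 and a bond order of 1.31 for C9-O6. On average the four forming and breaking bonds stand at 51% of their change in bond order. The blind forecast that the transition state would be central holds: this is a central transition state. At the transition state, H5-C9, H4-O6, H5-C5 and O4-H4 are about equally far along, and along the path the bonds change in one stage.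

Charge moves as well. Between the partners, partner A has given up 0.20 e of charge at the transition state, and partner B has taken up 0.20 e of charge at the transition state. On the carbon of partner A, the calculation sets -0.16 e on C5 at the reactant end of the path beside 0.01 e on C5 at the transition state. On the carbonyl carbon of partner B, it sets 0.28 e on C9 at the reactant end of the path beside 0.15 e on C9 at the transition state. The orbitals of the two partners come next. The gap from the HOMO of partner B to the LUMO of partner A at B3LYP-D3(BJ)/def2-SVP, 8.4 eV, is larger than the gap from the HOMO of partner A to the LUMO of partner B at B3LYP-D3(BJ)/def2-SVP, 6.1 eV.

That leaves the energies. The level is ωB97M-V/def2-TZVP//B3LYP-D3(BJ)/def2-SVP in the gas phase and the energies are given in electronic energy, unless something else is named; a barrier is counted from the complex of the two partners. Getting the partners into shape has its price: the electronic distortion energy of partner A at B3LYP-D3(BJ)/def2-SVP in the gas phase, 49.8 kcal/mol, is larger than that of partner B, 15.7 kcal/mol. Against that price stands an electronic interaction energy of -44.5 kcal/mol between the two distorted partners at the transition state at B3LYP-D3(BJ)/def2-SVP in the gas phase. The 49.8 kcal/mol of electronic energy to distort partner A, the 15.7 kcal/mol of electronic energy to distort partner B and the electronic interaction energy of -44.5 kcal/mol between them add up to the barrier of 21.0 kcal/mol in electronic energy above the separated molecules at B3LYP-D3(BJ)/def2-SVP in the gas phase. Between the ends of the path, the computed figure is a reaction energy in electronic energy between the minima at the two ends of the path at ωB97M-V/def2-TZVP//B3LYP-D3(BJ)/def2-SVP in the gas phase that comes to 7.6 kcal/mol. The climb from the complex is the final number, a barrier in electronic energy above the complex of the two partners at ωB97M-V/def2-TZVP//B3LYP-D3(BJ)/def2-SVP in the gas phase that comes to 38.0 kcal/mol. The blind forecast of 44.0 kcal/mol for the barrier in electronic energy above the complex of the two partners at ωB97M-V/def2-TZVP//B3LYP-D3(BJ)/def2-SVP in the gas phase came out 6.0 kcal/mol too high.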